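`C/[N:5]=[CH:7]/[C:1](C(F)(F)F)=[C:3](C)[CH3:2]>>C[NH:5]/[CH:7]=[C:1](/C(F)(F)F)[C:3](C)=[CH2:2]`

`CC(C)[C:1](/[CH:7]=[N:5]/C)=[C:3](C)[CH3:2]>>CC(C)/[C:1](=[CH:7]/[NH:5]C)[C:3](C)=[CH2:2]`

The two reactions drawn here belong to one class: read from left to right, each is a [1,5] sigmatropic shift of hydrogen from a methyl group, cis to the imine carbon and facing the lone pair of nitrogen, to the nitrogen of a 1-azadiene, giving a dienamine.

The single change between the two structures is the group on C1: the trifluoromethyl member carries a trifluoromethyl group there and the isopropyl member an isopropyl group. The rest of the drawing is common to both. Each reactant has C1 doubly bonded to C3, which bears two methyl groups; one of these is C2, and H2 is one of its hydrogens. C1 is also singly bonded to C7, a carbon with one hydrogen, and C7 is doubly bonded to N5, which bears a methyl group. The atoms C2, C3, C1, C7 and N5 form an open chain. In both reactions H2-C2 breaks and H2-N5 forms. C2-C3 rises to a double bond, C1-C7 rises to a double bond, C3-C1 drops to a single bond and C7-N5 drops to a single bond. The changed group stands on C1, the middle atom of the chain, two bonds from C2 and two bonds from N5; C1 is next to neither atom that holds H2. Each product is a dienamine, with H2 and a methyl group on N5, and with C2 as a methylene end on C3, which keeps its other methyl group.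

The energies in both media rest on the geometries optimised in the gas phase; for either member a barrier is the height above the reactant at its lowest located minimum; a gap is called only where it is larger than 1.0 kcal/mol; the kind of energy and the level stay the same throughout: electronic energy, at B3LYP-D3(BJ)/def2-SVP.

The trifluoromethyl member's barrier stands at 21.6 kcal/mol and the isopropyl member's at 24.0 kcal/mol in the gas phase: the two lie 2.4 kcal/mol apart, and the trifluoromethyl member has the lower barrier.

In a conductor-like polarizable continuum model of acetonitrile the calculation gives 21.5 kcal/mol for the trifluoromethyl member and 24.2 kcal/mol for the isopropyl member, a gap of 2.7 kcal/mol with the trifluoromethyl member as the lower.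

The change from the gas phase to the conductor-like model of acetonitrile moves the trifluoromethyl member's barrier by -0.1 kcal/mol and the isopropyl member's by +0.2 kcal/mol; the gap, the isopropyl member's barrier less the trifluoromethyl member's, goes from +2.4 kcal/mol to +2.7 kcal/mol: a move of 0.3 kcal/mol.

Over 163 counted pairs, made of 135 reactions of this class, a gap moves by 0.4 kcal/mol in the median where a barrier moves by 0.5 kcal/mol (sizes alone), and by 1.0 kcal/mol or less in eight pairs of ten; of the 91 pairs whose gap is called in the gas phase, the order in the conductor-like model of acetonitrile is the same in 85, the reverse in none and too close to call in 6; this pair is among those counted.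

For a further pair of this class, the gap in the gas phase stands for the gap in the conductor-like model of acetonitrile, give or take 1.0 kcal/mol in eight cases of ten; a barrier by itself moves by 0.5 kcal/mol in the median, more than a gap (0.4 kcal/mol) but less than twice as far; none of these numbers says how accurate the continuum model is.

For this pair the gap's move is 0.3 kcal/mol: within the 1.0 kcal/mol that covers eight cases of ten; the order of the two holds, with the trifluoromethyl member the lower in the gas phase as in the conductor-like model of acetonitrile.

How often such an estimate holds was counted on some computed cases of the class; for further cases it may hold less often.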